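`C[S@:5](=[O:9])[S:4][CH2:3]c1ccccc1Cl`

Five atoms, H3, C3, S4, S5 and O9, form the ring of reacting atoms at the saddle point of this step: `C[S@:5](=[O:9])[S:4][CH2:3]c1ccccc1Cl>>C[S:5][OH:9].Clc1ccccc1[CH:3]=[S:4]`. The step drawn here, read from left to right, is a syn elimination of a thiosulfinate over five centres, giving a thiocarbonyl compound and a sulfenic acid. The reactant, `C[S@:5](=[O:9])[S:4][CH2:3]c1ccccc1Cl`, carries a methyl group on S5, which is a stereocentre as drawn and is bonded to S4 by a single bond and to O9 by a double bond. S4 is joined by a single bond to the methylene carbon C3. C3 bears two hydrogens, H3 among them, and a benzene ring with a chlorine atom on the ring carbon next to the point of attachment. Two bonds break: H3-C3 and S4-S5. H3-O9 forms and S5-O9 drops to a single bond, giving the sulfenic acid `C[S:5][OH:9]`, with a hydroxyl group on S5 beside its methyl group. C3-S4 rises to a double bond in `[S:4]=[CH:3]c1ccccc1Cl`, where C3 now bears one hydrogen and the chlorinated ring. In the steps of this class one molecule passes through the saddle point; either barrier is a height above the reactant at its lowest located minimum; energies, harmonic frequencies and geometries are from B3LYP-D3(BJ)/def2-SVP, gas phase. At absolute zero the vibrations still hold energy, the zero-point energy; its change up to the saddle point corrects the electronic barrier. A correction of -3.6 kcal/mol leads from this step's barrier of 15.8 kcal/mol in electronic energy to 12.2 kcal/mol with zero-point energy. Counted over 96 of the class's steps, the correction has a median of -3.5 kcal/mol; the middle four fifths reach from -3.9 kcal/mol to -3.3 kcal/mol; the step told here lies inside that range. Once 3.5 kcal/mol was taken off, the electronic barrier came within the margin, 0.4 kcal/mol, of the barrier with zero-point energy in at least four of five counted steps; estimate a further step likewise. Here: 12.3 kcal/mol with the median correction, 12.2 kcal/mol by the calculation: 0.1 kcal/mol apart, inside the margin. Oxidised sulfur needs a larger basis than def2-SVP. On the same geometries the more reliable ωB97M-V/def2-TZVP gives this step an electronic barrier of 26.5 kcal/mol.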